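I start with what sits on the reacting atoms. The molecule is `C=CCCC(=C)c1cccnc1`, with labels `c1cncc([C:2]([CH2:5][CH2:9][CH:6]=[CH2:4])=[CH2:8])c1`. C2 carries the pyridyl ring, the methylene C8 through a double bond, and the methylene C5 through a single bond. C5 is joined to C9. C9 is joined to C6, which holds the terminal methylene C4 by a double bond. That gives six carbons in a row, an alkene at each end.

Now the change. C4-C8 forms. C9-C5 breaks. C6-C9 rises to a double bond. C5-C2 rises to a double bond. C4-C6 drops to a single bond. C2-C8 drops to a single bond. The reacting atoms form a ring of six atoms at the transition state, a chair. I draw the product and get `C=CCCC(=C)c1cccnc1`. The pyridyl ring stays on C2.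

What would one expect before any number? The forecaster reasoned that the product is the reactant redrawn, so the two sides should lie level in energy. It thought that only a different conformer could open any gap. For the barrier, the forecaster reasoned from the chair of the unsubstituted diene. It argued that a ring with a pi system on C2 would stabilise the delocalised saddle point, so the barrier should come out under that of the parent.

I need a convention now: energies are given in electronic energy at ωB97M-V/def2-TZVP//B3LYP-D3(BJ)/def2-SVP in the gas phase, unless something else is named, and a barrier is counted from the reactant at its lowest located minimum. For this chair the calculation finds a barrier of 36.6 kcal/mol in electronic energy above the reactant at its lowest located minimum at ωB97M-V/def2-TZVP//B3LYP-D3(BJ)/def2-SVP in the gas phase. Against that number, the blind forecast of 30.0 kcal/mol for the barrier in electronic energy above the reactant at its lowest located minimum at ωB97M-V/def2-TZVP//B3LYP-D3(BJ)/def2-SVP in the gas phase lies 6.6 kcal/mol under the calculated value. Next the balance of the two sides. The blind forecast of 0.0 kcal/mol for the reaction energy in electronic energy between the separate, relaxed molecules of the two sides at ωB97M-V/def2-TZVP//B3LYP-D3(BJ)/def2-SVP in the gas phase lies 0.1 kcal/mol over the calculated value and counts as a hit.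

I go on through the kinds of energy. With zero-point energy first, going from electronic energy to electronic energy with zero-point energy at B3LYP-D3(BJ)/def2-SVP in the gas phase moves the barrier, counted from the reactant at its lowest located minimum, by 0.0 kcal/mol, which counts as about the same. One step on, going from electronic energy to enthalpy at B3LYP-D3(BJ)/def2-SVP in the gas phase moves the barrier, counted from the reactant at its lowest located minimum, by 0.8 kcal/mol, which counts as about the same. Then the harmonic free energy: going from electronic energy to free energy (harmonic, 1 atm) at B3LYP-D3(BJ)/def2-SVP in the gas phase raises the barrier, counted from the reactant at its lowest located minimum, by 1.4 kcal/mol. The treatment of low modes after Grimme places each vibration's entropy between that of a harmonic oscillator and that of a free rotor, closer to the rotor the softer the vibration, while zero-point energy and enthalpy stay harmonic. With it I arrive at a barrier of 37.5 kcal/mol in free energy (low modes after Grimme, 1 atm) above the reactant at its lowest located minimum at ωB97M-V/def2-TZVP//B3LYP-D3(BJ)/def2-SVP in the gas phase. At the other standard state the same treatment yields a barrier of 37.5 kcal/mol in free energy (low modes after Grimme, 1 M) above the reactant at its lowest located minimum at ωB97M-V/def2-TZVP//B3LYP-D3(BJ)/def2-SVP in the gas phase.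

Now the starting point of the count. Counted from the end of the path, the saddle point has a barrier of 36.6 kcal/mol in electronic energy above the minimum at the reactant end of the path at ωB97M-V/def2-TZVP//B3LYP-D3(BJ)/def2-SVP in the gas phase.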